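A: Start with the structure, `CC(C)(C)O/[CH:5]=[CH:6]\[O:8][CH2:3][CH:1]=[CH2:2]`. C5 carries the tert-butoxy group, C6 is bonded to O8, and O8 holds the allyl chain through C3.
B: And what changes?
A: C5-C2 forms and O8-C3 breaks. C6-O8 rises to a double bond, C3-C1 rises to a double bond, C5-C6 drops to a single bond and C1-C2 drops to a single bond. The reacting atoms make a ring of six atoms at the transition state, in a boat. The aldehyde `[CH2:3]=[CH:1][CH2:2][C@H:5]([CH:6]=[O:8])OC(C)(C)C` results.
B: What would one expect for the climb?
A: The forecaster reasoned that the oxygen substituent on C5 should bring the barrier down against an ether that lacks it. It expected the boat to cost extra against a chair. For the reaction energy, the forecaster argued that the new carbonyl group should pay strongly, and it thought that the tert-butoxy group would give up its conjugation with the double bond.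
B: Then fix the convention.
A: Here it is: unless something else is named, an energy here is an electronic energy at ωB97M-V/def2-TZVP on geometries from B3LYP-D3(BJ)/def2-SVP in the gas phase, and a barrier is counted from the reactant at its lowest located minimum.
B: And the height of the saddle point?
A: The calculation finds a barrier in electronic energy above the reactant at its lowest located minimum at ωB97M-V/def2-TZVP//B3LYP-D3(BJ)/def2-SVP in the gas phase that comes to 34.3 kcal/mol.
B: Against the forecast?
A: The blind forecast of 31.0 kcal/mol for the barrier in electronic energy above the reactant at its lowest located minimum at ωB97M-V/def2-TZVP//B3LYP-D3(BJ)/def2-SVP in the gas phase lies 3.3 kcal/mol under the calculated value.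
B: Now the other side of the step.
A: For the aldehyde, the blind forecast of -18.0 kcal/mol for the reaction energy in electronic energy between the separate, relaxed molecules of the two sides at ωB97M-V/def2-TZVP//B3LYP-D3(BJ)/def2-SVP in the gas phase lies 2.2 kcal/mol over the calculated value.
B: Go through the kinds of energy.
A: With vibrations in their ground state, going from electronic energy to electronic energy with zero-point energy at B3LYP-D3(BJ)/def2-SVP in the gas phase lowers the barrier, counted from the reactant at its lowest located minimum, by 1.9 kcal/mol. The enthalpy of activation is the difference in heat content between saddle point and reactant, thermal terms included. Next, going from electronic energy to enthalpy at B3LYP-D3(BJ)/def2-SVP in the gas phase lowers the barrier, counted from the reactant at its lowest located minimum, by 2.2 kcal/mol.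
B: And free energy?
A: There, going from electronic energy to free energy (harmonic, 1 atm) at B3LYP-D3(BJ)/def2-SVP in the gas phase lowers the barrier, counted from the reactant at its lowest located minimum, by 1.4 kcal/mol. Treating the soft vibrations separately leaves a barrier in free energy (low modes after Grimme, 1 atm) above the reactant at its lowest located minimum at ωB97M-V/def2-TZVP//B3LYP-D3(BJ)/def2-SVP in the gas phase that comes to 32.8 kcal/mol, and the other standard state has a barrier in free energy (low modes after Grimme, 1 M) above the reactant at its lowest located minimum at ωB97M-V/def2-TZVP//B3LYP-D3(BJ)/def2-SVP in the gas phase that comes to 32.8 kcal/mol.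
B: Same geometries, other levels?
A: Side by side, with the saddle point and the minima on both sides kept as optimised at B3LYP-D3(BJ)/def2-SVP, the barrier in electronic energy above the reactant at its lowest located minimum in the gas phase comes to 28.0 kcal/mol at B3LYP-D3(BJ)/def2-SVP, 34.8 kcal/mol at M06-2X/6-311+G(d,p), 36.4 kcal/mol at M06-2X/6-31G(d) and 34.3 kcal/mol at ωB97M-V/def2-TZVP.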